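Notes to self, two reactions side by side:

`O=[c:8]1[o:6][n:1][c:5](-[c:9]2cccc(F)c2)[o:2]1>>O=[C:8]=[O:6].Fc1ccc[c:9]([N:1]=[C:5]=[O:2])c1`

`O=[c:8]1[o:6][n:1][c:5](-[c:9]2ccccn2)[o:2]1>>O=[C:8]=[O:6].c1cc[c:9]([N:1]=[C:5]=[O:2])nc1`

One class holds both reactions shown: taken from left to right as drawn, either one is a loss of carbon dioxide from a dioxazolone to an isocyanate (the Lossen type).

In the 3-fluorophenyl member and the 2-pyridyl member alike, the left-hand side is one molecule, a dioxazolone with a five-membered ring, and the right-hand side is two molecules, carbon dioxide and an isocyanate. Going round the ring: C8, which also carries the exocyclic carbonyl oxygen, then O6, N1, C5, O2, and back to C8. On the right, C8 and O6 belong to carbon dioxide, while N1, C5 and O2 make up the isocyanate chain.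

New on the right: C9-N1 forms. Gone from the left: C9-C5, N1-O6 and C8-O2 break. C5-O2 rises to a double bond, and O6-C8 rises to a double bond.

The one changed group is the six-membered ring joined through C9. C9 is bonded to C5 on the left-hand side and to N1 on the right-hand side, so the group sits directly on atoms whose bonds change, and its own C9 is one of those atoms. In the 3-fluorophenyl member, the fluorine stands on a ring carbon one atom removed from C9. In the 2-pyridyl member, the ring nitrogen is bonded directly to C9.

Reactants and products keep their gas-phase structures, and the solvent model is applied to these in a single-point calculation; the reaction energies compared are electronic ones, from the single level B3LYP-D3(BJ)/def2-SVP; both reaction energies are defined alike: the difference between the separate, relaxed molecules of the two sides, with the left-hand side subtracted; lower means more negative or less positive, and a lower member is named only where the two differ by more than 1.0 kcal/mol.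

In the gas phase the reaction energy of the 3-fluorophenyl member is -41.6 kcal/mol and that of the 2-pyridyl member -47.1 kcal/mol; the two differ by 5.5 kcal/mol, with the 2-pyridyl member the lower.

The 3-fluorophenyl member has a reaction energy of -41.1 kcal/mol in a conductor-like polarizable continuum model of toluene, the 2-pyridyl member one of -45.9 kcal/mol, so that the 2-pyridyl member lies 4.8 kcal/mol lower.

Subtracting the 3-fluorophenyl member's reaction energy from the 2-pyridyl member's gives the energy of a formal exchange: the 2-pyridyl member's reaction forwards, the 3-fluorophenyl member's backwards.

Between the gas phase and the conductor-like model of toluene the shifts in reaction energy are +0.5 kcal/mol for the 3-fluorophenyl member, +1.2 kcal/mol for the 2-pyridyl member; the difference between the two changes by 0.7 kcal/mol, from -5.5 kcal/mol to -4.8 kcal/mol.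

Within the class (269 counted pairs from 190 reactions), this change of medium shifts a reaction energy by 0.6 kcal/mol and the difference within a pair by 0.1 kcal/mol, median sizes; in eight pairs out of ten the difference changes by at most 0.3 kcal/mol; of 104 pairs with a lower member in the gas phase, that member is still the lower in the conductor-like model of toluene in 100, the other one in none, and the call is too close in 4; this pair is part of that count.

For a pair of the class that was not counted, the difference in the gas phase is kept as the estimate in the conductor-like model of toluene, with 0.3 kcal/mol either way covering eight cases out of ten; of the 104 ranked pairs the ranking survives in 100; one reaction energy alone shifts by 0.6 kcal/mol in the median, at least double the 0.1 kcal/mol of a difference; what is measured is the change of medium, not the error of the continuum model.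

Carried over unchanged, this pair's difference would be off by 0.7 kcal/mol, outside the 0.3 kcal/mol allowed; the 2-pyridyl member stays the lower member, in the gas phase and in the conductor-like model of toluene.

How often such an estimate holds was counted on some computed cases of the class; for further cases it may hold less often.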